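What happens in this step, and how high is its barrier: `[C@H]1(O)[C@H](O)[C@@H](O)C=C[C@@H]1[N:2](CCC[CH2:7][Br:5])Cc1ccc(-c2ccccc2)cc1>>O[C@@H]1[C@H](C=C[C@H]([N+:2]2([CH2:7]CCC2)Cc2ccc(-c3ccccc3)cc2)[C@H]1O)O.[Br-:5]`?

The forecaster's first thought on seeing these structures was of charge: a neutral molecule should become a separated cation and anion. It judged that separation to be the main cost of the step, and it reasoned that this cost should push the barrier up.

The change drawn is a ring closure in which an amine expels bromide from its own chain.

Let us read the drawing together. In the reactant, N2 carries a carbon of the cyclohexene ring, a biphenylmethyl group and a chain of four carbons. That chain ends in C7, which carries Br5. The cyclohexene ring also bears three hydroxyl groups. In the products, a new five-membered ring holds a positively charged nitrogen, and bromide stands apart as an anion. The bond N2-C7 forms and C7-Br5 breaks.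

The forecaster reasoned that several features should offset the cost of separating charge. It expected bromide to be a good leaving group with a weak carbon-bromine bond. It thought that C7 would be open to attack as a primary carbon. It judged the closure of a five-membered ring to be favourable. It expected the chain to bend the attack somewhat away from linear at some extra cost. It pictured N2 as electron-rich. It reasoned that the hydroxyl groups might offer some help to the departing bromide. Weighing all this, it guessed a figure for the barrier.

The forecaster then turned to the transition state. It reasoned that charge separation should be so unfavourable that the transition state would be late. It expected the leaving group to be substantially departed there. It thought the carbon-bromine bond should be stretched beyond its normal length, and it expected the forming nitrogen-carbon bond to be fairly short already. It guessed a length for each of the two.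

Now turn to the calculation.

The energies and structures were taken from the neural network potential OrbMol v2. Barriers count from the reactant-side minimum, as gas-phase electronic energy, if nothing else is said.

For the step as a whole, the calculation gives a -9.1 kcal/mol reaction energy from the first minimum to the last, the products lying together as an ion pair. The step itself requires a barrier of 25.6 kcal/mol. The blind guess of 24.0 kcal/mol for the barrier ended up 1.6 kcal/mol too low. The path was traced from one initial conformer.

Next come the two bonds. The bond orders are of Wiberg's kind, by GFN2-xTB. The optimised structure carries N2-C7 with a bond order of 0.30 in the transition state and C7-Br5 with a bond order of 0.57. By these bond orders, the transition state lies earlier than the late one that the forecaster expected.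

Now the lengths of the new bond. The geometries give an N2-C7 separation of 1.52 Å at the path's product end and N2-C7 at 2.07 Å at the saddle point. The guess of 2.08 Å for N2-C7 lay 0.01 Å too long.

The bond to bromine remains. Its lengths are C7-Br5 at 1.96 Å at the start of the path and C7-Br5 at 2.47 Å at the saddle. The forecast of 2.58 Å for C7-Br5 turned out 0.11 Å too long. The potential approximates ωB97M-V with def2-TZVPD.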